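`C[C:5]#[N+:7][CH2-:6].CC[C:3]#[C:1]C>>CC[C:3]1=[C:1](C)[C:5](C)=[N:7][CH2:6]1`

`C[C:5]#[N+:7][CH2-:6].COC[C:3]#[C:1]C>>COC[C:3]1=[C:1](C)[C:5](C)=[N:7][CH2:6]1`

One class holds both reactions shown: taken from left to right as drawn, either one is a 1,3-dipolar cycloaddition of a nitrile ylide to an alkyne.

The single change between the two reactions is the group on C3: an ethyl group in the ethyl member, a methoxymethyl group in the methoxymethyl member. On the left-hand side of each reaction stand two open-chain molecules. One is the nitrile ylide, in which C5 carries a methyl group and a triple bond to N7, N7 carries a positive charge, and the methylene end C6 carries a negative one. The other is an alkyne with the triple bond C1-C3, a methyl group on C1 and the varied group on C3. The right-hand side of each reaction is one molecule with a five-membered ring and no formal charges. Its ring runs from C3 through C1, C5, N7 and C6 back to C3. Two new bonds stand there, C5-C1 and C6-C3. No bond between the labelled atoms is gone entirely: C1-C3 is a double bond on the right-hand side, and the carbon-nitrogen triple bond of the ylide is a double bond there as well. The varied group sits on C3 on both sides, directly on an atom whose bonds change. Its methylene carbon is bonded to C3; beyond that carbon the ethyl member has a methyl group, the methoxymethyl member an oxygen bearing a methyl group.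

The four reaction energies are computed at B3LYP-D3(BJ)/def2-SVP for the gas phase; two reaction energies within 1.0 kcal/mol of each other are too close to call; otherwise the more negative one is named as the lower; right-hand side less left-hand side, taken between the separate, relaxed molecules of the two sides: that is either member's reaction energy; neither kind of energy has structures of its own: structures and harmonic frequencies are those of B3LYP-D3(BJ)/def2-SVP; in the free energies the temperature is 298.15 K and each molecule is an ideal gas at 1 atm; both reactions join two molecules into one; the entropy lost with the free motion of two molecules enters only the free energy, with a plus sign. In electronic energy the ethyl member shows a reaction energy of -90.7 kcal/mol, the methoxymethyl member one of -92.7 kcal/mol, so that the methoxymethyl member lies 2.0 kcal/mol lower. The ethyl member's reaction energy in free energy amounts to -70.9 kcal/mol, the methoxymethyl member's to -72.4 kcal/mol; the difference comes to 1.5 kcal/mol, and the lower value belongs to the methoxymethyl member. Subtracting the ethyl member's reaction energy from the methoxymethyl member's gives the energy of a formal exchange: the methoxymethyl member's reaction forwards, the ethyl member's backwards. The shifts from electronic energy to free energy are +19.8 kcal/mol (the ethyl member) and +20.3 kcal/mol (the methoxymethyl member); with its sign, the difference is -2.0 kcal/mol before and -1.5 kcal/mol after the change, 0.5 kcal/mol apart. In this class, where 330 pairs of 305 reactions are counted, one reaction energy shifts by 19.2 kcal/mol and a pair's difference by 0.4 kcal/mol (median sizes); in eight pairs out of ten the difference changes by 0.8 kcal/mol at most; a lower member is named in electronic energy in 193 pairs; in free energy that member stays lower in 169, gives way in none, and the call is too close in 24; this pair is one of the pairs counted for the class. If a pair is a new one of this class, no correction is applied: the difference in electronic energy is taken over in free energy, and eight times out of ten that misses by 0.8 kcal/mol or less; of the 193 ranked pairs the ranking survives in 169; a difference changes by 0.4 kcal/mol in the median, a reaction energy on its own shifts by 19.2 kcal/mol: at least twice as much; what is measured is the change of the kind of energy, not the error of the harmonic treatment. In this pair the difference changes by 0.5 kcal/mol, within the rule's 0.8 kcal/mol; the ranking is the same both times: the methoxymethyl member lies lower in electronic energy and in free energy.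

How often such an estimate holds was counted on some computed cases of the class; for further cases it may hold less often.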